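In `COB(OC)[C@@H]1C[C@@:2]2(C)[N:5]=[N:4][C@@H:1]1[N:3]=[N:9]2>>COB(OC)[C@@H]1C[C:2](C)=[N:5][N:4]=[CH:1]1.[N:3]#[N:9]`, the bonds that have to break are C2-N9 and N3-C1, and what has to be made is double-bond and triple-bond character between atoms already joined. C2-N5 rises to a double bond, C1-N4 rises to a double bond, N4-N5 drops to a single bond, and N9-N3 rises to a triple bond, which leaves dinitrogen as the second product. In the reactant, C1 and C2 are linked by three bridges of two atoms each: N3 and N9, N4 and N5, and a carbon pair whose member beside C1 carries the dimethoxyboryl group. C2 carries a methyl group. Loss of N3 and N9 leaves a ring of six atoms.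

As drawn, from left to right, this step is a retro-Diels-Alder loss of dinitrogen from the bicyclic adduct of an azine and an alkene.

The saddle point and the minima on both sides were optimised at B3LYP-D3(BJ)/def2-SVP in gas phase, and every other level here is a single point on those structures. How far does the barrier of this one saddle point differ from level to level, and how far does the reaction energy?

In all that comes, read every energy as electronic energy at B3LYP-D3(BJ)/def2-SVP in the gas phase unless the sentence names something else, and every barrier as measured from the reactant at its lowest located minimum.

The basis set stays in place for the opening comparison: going from B3LYP-D3(BJ)/def2-SVP to B3LYP/def2-SVP//B3LYP-D3(BJ)/def2-SVP, in electronic energy in the gas phase, moves the barrier, counted from the reactant at its lowest located minimum, by 0.2 kcal/mol, which counts as about the same. The next single point changes the basis set alone: going from B3LYP-D3(BJ)/def2-SVP to B3LYP-D3(BJ)/def2-TZVP//B3LYP-D3(BJ)/def2-SVP, in electronic energy in the gas phase, lowers the barrier, counted from the reactant at its lowest located minimum, by 1.2 kcal/mol. A different functional then enters on that second basis set: going from B3LYP-D3(BJ)/def2-SVP to M06-2X/def2-TZVP//B3LYP-D3(BJ)/def2-SVP, in electronic energy in the gas phase, raises the barrier, counted from the reactant at its lowest located minimum, by 1.7 kcal/mol. The last single point returns to the basis set of the optimisation with a further functional: going from B3LYP-D3(BJ)/def2-SVP to ωB97X-D/def2-SVP//B3LYP-D3(BJ)/def2-SVP, in electronic energy in the gas phase, raises the barrier, counted from the reactant at its lowest located minimum, by 4.3 kcal/mol.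

How high is the barrier itself at each of these levels? In the calculation, with the saddle point and the minima on both sides kept as optimised at B3LYP-D3(BJ)/def2-SVP, the barrier in electronic energy above the reactant at its lowest located minimum in the gas phase comes to 10.2 kcal/mol at B3LYP-D3(BJ)/def2-SVP, 10.0 kcal/mol at B3LYP/def2-SVP, 9.0 kcal/mol at B3LYP-D3(BJ)/def2-TZVP, 11.9 kcal/mol at M06-2X/def2-TZVP and 14.5 kcal/mol at ωB97X-D/def2-SVP.

Now the reaction energies, in the same order of levels. The calculation opens the series with a reaction energy in electronic energy between the separate, relaxed molecules of the two sides at B3LYP-D3(BJ)/def2-SVP in the gas phase that comes to -33.8 kcal/mol. Next comes a reaction energy in electronic energy between the separate, relaxed molecules of the two sides at B3LYP/def2-SVP//B3LYP-D3(BJ)/def2-SVP in the gas phase that comes to -38.2 kcal/mol. The third entry is a reaction energy in electronic energy between the separate, relaxed molecules of the two sides at B3LYP-D3(BJ)/def2-TZVP//B3LYP-D3(BJ)/def2-SVP in the gas phase that comes to -38.7 kcal/mol. The series continues with a reaction energy in electronic energy between the separate, relaxed molecules of the two sides at M06-2X/def2-TZVP//B3LYP-D3(BJ)/def2-SVP in the gas phase that comes to -39.3 kcal/mol. It closes with a reaction energy in electronic energy between the separate, relaxed molecules of the two sides at ωB97X-D/def2-SVP//B3LYP-D3(BJ)/def2-SVP in the gas phase that comes to -32.7 kcal/mol.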